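Bonds to make and break in `Fc1ccccc1[C:1]#[N+:4][N-:7][CH:9]=[CH2:6]>>Fc1ccccc1[C:1]1=[N:4][N:7]=[CH:9][CH2:6]1`: C1-C6 forms, and no bond has to break outright. C1-N4 goes from triple to double, N7-C9 rises to a double bond, and C9-C6 drops to a single bond. The reactant is a nitrile imine with a vinyl group on its end nitrogen. C1 is the nitrile carbon and N4 the nitrogen triply bonded to it, with the formal plus charge. N7 is the end nitrogen, singly bonded to N4, with the formal minus charge. The vinyl group hangs on N7 through C9, which carries one hydrogen, and C6 is its methylene end, with no other group on either carbon. C1 carries a phenyl ring with a fluorine on the ring carbon next to the one bonded to C1. New in the product is a neutral ring of five atoms, two of them nitrogen. C6 is now a ring methylene between C1 and C9, and C1 and C9 each carry a double bond to nitrogen.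

Of this reaction's class 32 reactions are computed by us and summarised on a card (the numbers of one class's reactions, counted together); each is, as drawn, a 1,5-electrocyclisation of an N-vinyl nitrile imine; without exception they start from a nitrile imine with a prop-1-en-2-yl group on the end nitrogen and a carbon group on the nitrile carbon or an N-vinyl nitrile imine with a group on the nitrile carbon and none on the vinyl group. Electronic energies throughout, at ωB97M-V/def2-TZVP//B3LYP-D3(BJ)/def2-SVP in the gas phase; barriers are measured from the minimum at the reactant end of the path. 13.7 kcal/mol is the card's median barrier, and 13.0 kcal/mol to 14.7 kcal/mol holds eight of ten of its barriers. With each member left out in turn, the median of the others misses its barrier by 0.6 kcal/mol on the mean and comes within two kcal/mol for 97% of them. Estimated from the other members alone, this reaction's barrier is 13.7 kcal/mol. This reaction's calculated barrier is 14.4 kcal/mol. Against the card's middle eight tenths this barrier lies inside the span. By 0.7 kcal/mol the estimate is too low: a miss about as large as the card's mean error, 0.6 kcal/mol. At the saddle point, in eight of ten of the card's reactions C1-C6 measures between 2.40 Å and 2.42 Å; the card's estimate is 2.41 Å, the calculated length 2.39 Å.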